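`C[SiH:3](C)[O:2]/[CH:5]=[CH:7]\[CH:4]=[N:1]\c1ccncc1>>C[SiH:3](C)[N:1](c1ccncc1)/[CH:4]=[CH:7]\[CH:5]=[O:2]`

`C[SiH:3](C)[O:2]/[CH:5]=[CH:7]\[CH:4]=[N:1]\c1ccccc1>>C[SiH:3](C)[N:1](c1ccccc1)/[CH:4]=[CH:7]\[CH:5]=[O:2]`

The pair shown is made of two reactions of a single class: each time, from left to right as drawn, a 1,5-shift of a silyl group from oxygen to nitrogen.

The single change between the two structures is the ring on N1: a 4-pyridyl group in the 4-pyridyl member, a phenyl group in the phenyl member. The ring of the 4-pyridyl member has a nitrogen atom in the place where the phenyl ring has a carbon bearing hydrogen.

On the left-hand side of each reaction stands an open chain. Si3 carries two methyl groups and one hydrogen and is bonded to O2; O2 is bonded to C5; C5 is double-bonded to C7; C7 is joined to C4; and C4 is double-bonded to N1, which bears the ring. On the right-hand side stands an isomer of that chain: Si3 is bonded to N1, and C5 is now an aldehyde carbon.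

In both members, N1-Si3 forms and O2-Si3 breaks. C5-O2 and C4-C7 each rise to a double bond, while N1-C4 and C7-C5 each drop to a single bond.

On each side, the ring stands directly on N1, an atom whose bonds change. Its ring nitrogen in the 4-pyridyl member lies further off, across the ring from the carbon bonded to N1.

Which member has the lower, that is the more negative, reaction energy is said only for differences above 1.0 kcal/mol; the four numbers rest on the structures optimised at B3LYP-D3(BJ)/def2-SVP, on which the harmonic frequencies are computed at the same level; either member's reaction energy is a difference between the reactant and the product, each at its lowest located minimum: right-hand side less left-hand side; neither the level nor the medium changes: each number is a reaction energy at B3LYP-D3(BJ)/def2-SVP in the gas phase; the conditions behind a free energy are an ideal gas at 1 atm for each molecule, and 298.15 K.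

The 4-pyridyl member's reaction energy in electronic energy amounts to 2.7 kcal/mol, the phenyl member's to 1.7 kcal/mol; the two differ by 1.0 kcal/mol: too close to call.

For the reaction energy in free energy the calculation returns 4.2 kcal/mol for the 4-pyridyl member and 3.0 kcal/mol for the phenyl member: the phenyl member is lower in reaction energy by 1.2 kcal/mol.

The difference, the phenyl member's reaction energy less the 4-pyridyl member's, is itself a reaction energy: that of a formal exchange, the phenyl member's reaction run forwards and the 4-pyridyl member's run backwards.

The 4-pyridyl member's reaction energy shifts by +1.5 kcal/mol between electronic energy and free energy; the phenyl member's shifts by +1.3 kcal/mol; that takes the difference from -1.0 kcal/mol to -1.2 kcal/mol: a change of 0.2 kcal/mol.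

Within the class (32 counted pairs from 35 reactions), this change of the kind of energy shifts a reaction energy by 1.3 kcal/mol and the difference within a pair by 0.2 kcal/mol, median sizes; in eight pairs out of ten the difference changes by at most 0.6 kcal/mol; a lower member is named in electronic energy in 20 pairs; in free energy that member stays lower in 17, gives way in none, and the call is too close in 3; this pair was itself counted for the class.

If a pair is a new one of this class, carry the difference in electronic energy over unchanged; eight times out of ten the difference in free energy lies within 0.6 kcal/mol of that; of the 20 ranked pairs the ranking survives in 17; single reaction energies are shifted at least twice as much, 1.3 kcal/mol against 0.2 kcal/mol in the median; agreement between the two settings is counted; the accuracy of the harmonic treatment is a separate matter.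

The rule, applied to this pair, misses by 0.2 kcal/mol, within the 0.6 kcal/mol allowed; the call is too close in electronic energy; in free energy the lower reaction energy belongs to the phenyl member.

How often such an estimate holds was counted on some computed cases of the class; for further cases it may hold less often.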